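Two bonds form and one breaks in `C[C:4]#[C:7]C.COC(=O)C[S:1][OH:9]>>COC(=O)C[S@:1](/[C:7](C)=[CH:4]/C)=[O:9]`: C4-H9 and C7-S1 form, O9-H9 breaks. As drawn, from left to right, this step is a syn addition of a sulfenic acid to an alkyne over five centres, giving the vinyl sulfoxide. The alkyne `C[C:4]#[C:7]C` carries one methyl group on C4 and one on C7. As drawn, this molecule is symmetric. The sulfenic acid `COC(=O)C[S:1][OH:9]` has two neighbours on S1: O9, which holds H9, and a methylene carbon, and that methylene carbon is attached to a methyl ester group. The five reacting atoms are C4 and C7 of the alkyne and S1, O9 and H9 of the acid. In the product `C/[CH:4]=[C:7](\C)[S@:1](=[O:9])CC(=O)OC`, C4-C7 is drawn as a double bond, where the alkyne has a triple bond. C7 bears S1 and a methyl group, and C4 bears the former H9 and a methyl group. S1 now bears three groups: the methylene carbon, C7 and a doubly bonded O9, and it is drawn with a defined configuration. Across the double bond, the two methyl groups are drawn cis, with S1 and H9 on the opposite side. Both barriers are electronic energies in the gas phase, counted from the separated molecules, on geometries from B3LYP-D3(BJ)/def2-SVP. 19.6 kcal/mol at M06-2X/def2-TZVP, 18.2 kcal/mol at ωB97M-V/def2-TZVP: this step's barrier moves by -1.4 kcal/mol between the two. Eight of ten of the 338 steps of its class computed alike show a move between -1.1 kcal/mol and -0.3 kcal/mol, with a median of -0.6 kcal/mol: this step lies under the lower end of that span. What carries over to a next step computed alike is the barrier at M06-2X/def2-TZVP plus the class's median, with an allowance of 0.5 kcal/mol, as an estimate of the barrier at ωB97M-V/def2-TZVP: of the steps counted, eight of ten or more bear that out. Left as it stands, this step's 19.6 kcal/mol at M06-2X/def2-TZVP lies 1.4 kcal/mol from its barrier at ωB97M-V/def2-TZVP; adding the median gives 19.0 kcal/mol and leaves 0.8 kcal/mol: outside the allowance. This step belongs to the 338 steps counted.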